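Two bonds have to be made in `C[CH:7]=[N+:1]=[N-:4].CCO[CH:5]=[C:3](C)C>>CCO[C@H:5]1[N:4]=[N:1][C@@H:7](C)[C:3]1(C)C`: C7-C3 and N4-C5. No bond is broken outright. C7-N1 drops to a single bond, and C3-C5 drops to a single bond. In the diazo compound, C7 carries a methyl group and a hydrogen and is joined to N1, which is joined to the terminal N4. In the alkene, C5 carries the ethoxy group and a hydrogen, while C3 carries two methyl groups. The product keeps all of these groups, and its five-membered ring runs through C7, C3, C5, N4 and N1. As drawn, from left to right, this step is a 1,3-dipolar cycloaddition of a diazo compound to an alkene.

The saddle point and the minima on both sides were optimised at B3LYP-D3(BJ)/def2-SVP, and every other level is a single point on those geometries. At the saddle point, the reacting atoms form a ring of five atoms. How high is the barrier to this ring, and how far does its value differ from level to level? Unless something else is named, an energy here is an electronic energy at B3LYP-D3(BJ)/def2-SVP in the gas phase and a barrier is counted from the separated molecules.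

One of the other levels keeps the basis set of the geometry's own level. In electronic energy in the gas phase, the change from B3LYP-D3(BJ)/def2-SVP to PBE0-D3(BJ)/def2-SVP//B3LYP-D3(BJ)/def2-SVP moves the barrier, counted from the separated molecules, by 0.1 kcal/mol: the two values count as about the same. The remaining two levels share a basis set with each other. In electronic energy in the gas phase, the change from B3LYP-D3(BJ)/def2-SVP to M06-2X/6-311+G(d,p)//B3LYP-D3(BJ)/def2-SVP raises the barrier, counted from the separated molecules, by 2.7 kcal/mol. In electronic energy in the gas phase, the change from B3LYP-D3(BJ)/def2-SVP to ωB97X-D/6-311+G(d,p)//B3LYP-D3(BJ)/def2-SVP raises the barrier, counted from the separated molecules, by 3.3 kcal/mol.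

Now the barriers themselves. For the step as drawn, the calculation gives a 15.5 kcal/mol barrier in electronic energy above the separated molecules at B3LYP-D3(BJ)/def2-SVP in the gas phase. Next in the same order comes a 15.6 kcal/mol barrier in electronic energy above the separated molecules at PBE0-D3(BJ)/def2-SVP//B3LYP-D3(BJ)/def2-SVP in the gas phase. The third value is an 18.2 kcal/mol barrier in electronic energy above the separated molecules at M06-2X/6-311+G(d,p)//B3LYP-D3(BJ)/def2-SVP in the gas phase. The series closes with an 18.8 kcal/mol barrier in electronic energy above the separated molecules at ωB97X-D/6-311+G(d,p)//B3LYP-D3(BJ)/def2-SVP in the gas phase.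

What separates the two ends of the step? The four levels are taken in the same order again. The optimised structures have a reaction energy that comes to -33.0 kcal/mol in electronic energy between the separate, relaxed molecules of the two sides at B3LYP-D3(BJ)/def2-SVP in the gas phase. Next comes a reaction energy that comes to -40.6 kcal/mol in electronic energy between the separate, relaxed molecules of the two sides at PBE0-D3(BJ)/def2-SVP//B3LYP-D3(BJ)/def2-SVP in the gas phase. The third value is a reaction energy that comes to -39.4 kcal/mol in electronic energy between the separate, relaxed molecules of the two sides at M06-2X/6-311+G(d,p)//B3LYP-D3(BJ)/def2-SVP in the gas phase. The last entry is a reaction energy that comes to -39.6 kcal/mol in electronic energy between the separate, relaxed molecules of the two sides at ωB97X-D/6-311+G(d,p)//B3LYP-D3(BJ)/def2-SVP in the gas phase.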